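`C[S:2]CC1CCC1.C[CH2:1][Cl:9]`

S2 carries a methyl group and a cyclobutylmethyl group, and the ring stands one carbon away from the sulfur. C1 carries a methyl group and two hydrogens, and its remaining bond goes to Cl9. The step as drawn is `C[S:2]CC1CCC1.C[CH2:1][Cl:9]>>C[S@@+:2](CC1CCC1)[CH2:1]C.[Cl-:9]`. As drawn, from left to right, this step is a bimolecular alkylation of a sulfide by an alkyl halide to a sulfonium salt.

Which bonds change? S2-C1 forms and C1-Cl9 breaks. On the right-hand side S2 bears a positive formal charge, and Cl9 stands alone as the chloride anion.

What would one expect from these structures alone? The forecaster judged that the sulfur would behave as a typical dialkyl sulfide of moderate nucleophilicity. It reasoned that a ring one carbon from the sulfur would leave the line of attack open. The forecaster thought chloride an adequate leaving group and the carbon-chlorine bond fairly strong. For the end of the step, the forecaster reasoned that a polar continuum would strongly solvate both ions. It thought the step would still trade a strong covalent carbon-chlorine bond for a weaker, charged sulfur-carbon bond. The forecaster concluded that the step should end uphill in electronic energy.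

How high is the saddle point? Throughout, barriers are counted from the separated molecules; unless something else is named they are given in electronic energy, in a conductor-like polarizable continuum model of acetonitrile, at ωB97M-V/def2-TZVP//B3LYP-D3(BJ)/ma-def2-SVP (with p functions on hydrogen); the geometries were optimised in that medium too. The calculation gives a 21.9 kcal/mol barrier in electronic energy above the separated molecules at ωB97M-V/def2-TZVP//B3LYP-D3(BJ)/ma-def2-SVP (with p functions on hydrogen) in a conductor-like polarizable continuum model of acetonitrile. The blind forecast of 24.0 kcal/mol for the barrier in electronic energy above the separated molecules at ωB97M-V/def2-TZVP//B3LYP-D3(BJ)/ma-def2-SVP (with p functions on hydrogen) in a conductor-like polarizable continuum model of acetonitrile was 2.1 kcal/mol too high.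

What becomes of this number when the kind of energy changes? Zero-point energy is the vibrational energy that a molecule keeps even in its lowest state. With that term included, the saddle point stands at a 21.7 kcal/mol barrier in electronic energy with zero-point energy above the separated molecules at ωB97M-V/def2-TZVP//B3LYP-D3(BJ)/ma-def2-SVP (with p functions on hydrogen) in a conductor-like polarizable continuum model of acetonitrile. Enthalpy comes next, with a 22.2 kcal/mol barrier in enthalpy above the separated molecules at ωB97M-V/def2-TZVP//B3LYP-D3(BJ)/ma-def2-SVP (with p functions on hydrogen) in a conductor-like polarizable continuum model of acetonitrile. The harmonic treatment of free energy brings a 31.7 kcal/mol barrier in free energy (harmonic, 1 atm) above the separated molecules at ωB97M-V/def2-TZVP//B3LYP-D3(BJ)/ma-def2-SVP (with p functions on hydrogen) in a conductor-like polarizable continuum model of acetonitrile. Treating the low modes after Grimme brings a 33.2 kcal/mol barrier in free energy (low modes after Grimme, 1 atm) above the separated molecules at ωB97M-V/def2-TZVP//B3LYP-D3(BJ)/ma-def2-SVP (with p functions on hydrogen) in a conductor-like polarizable continuum model of acetonitrile.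

The standard state is the remaining choice on this list. In the harmonic treatment it leads to a 29.8 kcal/mol barrier in free energy (harmonic, 1 M) above the separated molecules at ωB97M-V/def2-TZVP//B3LYP-D3(BJ)/ma-def2-SVP (with p functions on hydrogen) in a conductor-like polarizable continuum model of acetonitrile. With the low modes after Grimme it leads to a 31.3 kcal/mol barrier in free energy (low modes after Grimme, 1 M) above the separated molecules at ωB97M-V/def2-TZVP//B3LYP-D3(BJ)/ma-def2-SVP (with p functions on hydrogen) in a conductor-like polarizable continuum model of acetonitrile.

From where is the climb counted? The two partners can meet in a complex, and that minimum at the reactant end of the path is a starting point of its own. Counted from there, the computed path has a 24.1 kcal/mol barrier in electronic energy above the complex of the two partners at ωB97M-V/def2-TZVP//B3LYP-D3(BJ)/ma-def2-SVP (with p functions on hydrogen) in a conductor-like polarizable continuum model of acetonitrile. The same saddle point, taken from the complex with the low modes after Grimme, stands at a 23.9 kcal/mol barrier in free energy (low modes after Grimme, 1 M) above the complex of the two partners at ωB97M-V/def2-TZVP//B3LYP-D3(BJ)/ma-def2-SVP (with p functions on hydrogen) in a conductor-like polarizable continuum model of acetonitrile.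

Where does the step lead? For the two sides of the step, the blind forecast of 6.0 kcal/mol for the reaction energy in electronic energy between the separate, relaxed molecules of the two sides at ωB97M-V/def2-TZVP//B3LYP-D3(BJ)/ma-def2-SVP (with p functions on hydrogen) in a conductor-like polarizable continuum model of acetonitrile was 7.9 kcal/mol too high. The calculation finds a -1.9 kcal/mol reaction energy in electronic energy between the separate, relaxed molecules of the two sides at ωB97M-V/def2-TZVP//B3LYP-D3(BJ)/ma-def2-SVP (with p functions on hydrogen) in a conductor-like polarizable continuum model of acetonitrile. The path has a -6.8 kcal/mol reaction energy in electronic energy between the minima at the two ends of the path at ωB97M-V/def2-TZVP//B3LYP-D3(BJ)/ma-def2-SVP (with p functions on hydrogen) in a conductor-like polarizable continuum model of acetonitrile. The step shows a -10.4 kcal/mol reaction energy in electronic energy between the minima at the two ends of the path at B3LYP-D3(BJ)/ma-def2-SVP (with p functions on hydrogen) in a conductor-like polarizable continuum model of acetonitrile.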